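`[Rh+:1]<-1<-2<-3<-4([O:5]C(C)=[O:2])(<-[c]5(C)[c]4([c]1([c-]2(C)[c]53C)C)C)[N:6](C(c1[cH:3]cc(-c2ccnc3c2cc(cc3)OC)cn1)=O)OC`

A: The organic partner is a pyridine ring with an amide on the carbon beside its ring nitrogen. The amide nitrogen, N6, bears a methoxy group and sits on Rh1. Farther round the pyridine ring hangs a quinoline, joined through a carbon of its nitrogen-bearing ring, with a methoxy group on its benzene ring.

B: Show me the step.

A: Here it is: `[Rh+:1]<-1<-2<-3<-4([O:5]C(C)=[O:2])(<-[c]5(C)[c]4([c]1([c-]2(C)[c]53C)C)C)[N:6](C(c1[cH:3]cc(-c2ccnc3c2cc(cc3)OC)cn1)=O)OC>>[Rh+:1]<-1<-2<-3<-45([N:6](OC)C(=O)c6ncc(c[c:3]65)-c5c6cc(OC)ccc6ncc5)(<-[O:5]=C([OH:2])C)<-[c]5(C)[c]4([c-]1([c]3([c]25C)C)C)C`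

B: Where do the numbers come from?

A: The energies and geometries come from OrbMol v2, a neural network potential.

B: How do I read the metal in that drawing?

A: Arrows mark atoms through which ligands lend electrons to the metal, and arrows from neighbouring carbons stand together for one side-on hold. In the starting complex Rh1 holds pentamethylcyclopentadienyl and acetate.

B: And how does the charge add up?

A: The whole is neutral, as the charges drawn on the metal and on its ring cancel.

B: Which atoms move?

A: By the drawing, Rh1-C3 and H3-O2 form, and C3-H3 breaks. H3 starts on C3, the pyridine carbon next to the one carrying the amide. O5 is the acetate oxygen on the metal, and O2 is its partner on the same carbon.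

B: The drawing shows a metalation of an aromatic carbon by rhodium, with the proton passed to a bound carboxylate.

A: Has the acetate already let go of its other oxygen?

B: Opening the carboxylate chelate comes before this step and is not in the barrier.

A: Does anything link C3 to the metal at the start?

B: At the start C3 is within reach of Rh1, a contact that is not drawn. Rh1-C3 reads 2.19 Å at the saddle, against 2.54 Å in the reactant form and 2.04 Å in the product form.

A: Where is the proton at the saddle point?

B: In the reactant form C3-H3 is 1.08 Å, at the transition state 1.33 Å. H3-O2 runs from 1.36 Å in the transition state to 0.98 Å in the product form.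

A: Along what line does it cross?

B: The angle C3-H3-O2 measures 160° at the saddle point. At the saddle point the angle O5-Rh1-C3 comes to 100°.

A: Does the acetate oxygen hold on?

B: In the reactant form Rh1-O5 is 2.07 Å, at the saddle point 2.12 Å, in the product form 2.21 Å. In the drawn end, acetic acid sits on Rh1 through O5.

A: And the amide side?

B: Rh1-N6 is 2.05 Å in the reactant form, 2.03 Å in the transition structure and 2.03 Å in the product form. At the saddle point the angle N6-Rh1-C3 is 79°, in the product form 78°. Rh1, N6, the amide carbon, its pyridine neighbour and C3 now make up a ring.

A: Who sets the energies?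

B: OrbMol v2 was fitted to ωB97M-V/def2-TZVPD, and a small network taught at that level on similar steps corrected the electronic energies.

A: What do they leave out?

B: Zero-point energy is not part of the electronic energies, and a hydrogen moves in this step.

A: What does the crossing cost, then?

B: Numbers mean gas-phase electronic energy, counted from the starting form.

A: The step needs a climb of 11.7 kcal/mol to the saddle point.

B: The path started from one starting conformer.

A: Where does it finish?

B: The step ends 2.8 kcal/mol below its start, which leaves a barrier that comes to 14.5 kcal/mol for the way back.

A: How much of the cycle do we have here?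

B: The remaining steps of the cycle were left out.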